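In `Clc1ccc([C:5]2=[CH:2][CH:9]=[CH:8][CH2:4][S:3]2)cc1>>Clc1ccc([C:5](/[CH:2]=[CH:9]\[CH:8]=[CH2:4])=[S:3])cc1` the bond that has to break is S3-C4, and no bond has to be made between atoms that were apart. Around the ring, S3-C5 rises to a double bond, C4-C8 rises to a double bond and C9-C2 rises to a double bond, while C8-C9 drops to a single bond and C2-C5 drops to a single bond. The ring as drawn has six atoms, S3, C5, C2, C9, C8 and C4, and the chlorophenyl group stands on C5, where it is carried through the step unchanged.

The step drawn here, read from left to right, is a six-electron ring opening of a 2H-thiopyran, in which the bond from sulfur to the saturated ring carbon breaks, to an open-chain thiocarbonyl compound with a cis middle double bond.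

The saddle point and the minima on both sides were optimised at B3LYP-D3(BJ)/def2-SVP, and each other level named below is a single point on those geometries. The structures stay fixed from one level to the next; only the energy evaluated on them differs. How high is the barrier to breaking S3-C4? How far does that number differ when another functional or another basis set is applied to this one saddle point? And what becomes of the reaction energy across the same levels?

The level is B3LYP-D3(BJ)/def2-SVP in the gas phase and the energies are given in electronic energy, unless something else is named; a barrier is counted from the reactant at its lowest located minimum. The opening of the ring has a barrier of 26.4 kcal/mol above the reactant at its lowest located minimum, in electronic energy at B3LYP-D3(BJ)/def2-SVP in the gas phase. Between the two ends of the step lies a reaction energy between the reactant and the product, each at its lowest located minimum, in electronic energy at B3LYP-D3(BJ)/def2-SVP in the gas phase that comes to 15.5 kcal/mol.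

One single point keeps the basis set of the geometry: B3LYP/def2-SVP. There the step has a barrier of 26.5 kcal/mol above the reactant at its lowest located minimum, in electronic energy at B3LYP/def2-SVP//B3LYP-D3(BJ)/def2-SVP in the gas phase. The two ends of the step are separated by a reaction energy between the reactant and the product, each at its lowest located minimum, in electronic energy at B3LYP/def2-SVP//B3LYP-D3(BJ)/def2-SVP in the gas phase that comes to 13.9 kcal/mol. From B3LYP-D3(BJ)/def2-SVP to B3LYP/def2-SVP//B3LYP-D3(BJ)/def2-SVP the barrier, counted from the reactant at its lowest located minimum, moves by 0.1 kcal/mol, which counts as about the same; both barriers are in electronic energy in the gas phase.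

The next question concerns the basis set, with the functional of the geometry kept: B3LYP-D3(BJ)/def2-TZVP. The step now has a barrier of 26.8 kcal/mol above the reactant at its lowest located minimum, in electronic energy at B3LYP-D3(BJ)/def2-TZVP//B3LYP-D3(BJ)/def2-SVP in the gas phase. For its two ends the calculation yields a reaction energy between the reactant and the product, each at its lowest located minimum, in electronic energy at B3LYP-D3(BJ)/def2-TZVP//B3LYP-D3(BJ)/def2-SVP in the gas phase that comes to 15.7 kcal/mol. From B3LYP-D3(BJ)/def2-SVP to B3LYP-D3(BJ)/def2-TZVP//B3LYP-D3(BJ)/def2-SVP the barrier, counted from the reactant at its lowest located minimum, moves by 0.4 kcal/mol, which counts as about the same; both barriers are in electronic energy in the gas phase.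

A different functional comes next, taken through three basis sets, and the opening entry is ωB97X-D/def2-SVP. Here the same saddle point carries a barrier of 32.3 kcal/mol above the reactant at its lowest located minimum, in electronic energy at ωB97X-D/def2-SVP//B3LYP-D3(BJ)/def2-SVP in the gas phase. The two minima stand apart by a reaction energy between the reactant and the product, each at its lowest located minimum, in electronic energy at ωB97X-D/def2-SVP//B3LYP-D3(BJ)/def2-SVP in the gas phase that comes to 19.5 kcal/mol. From B3LYP-D3(BJ)/def2-SVP to ωB97X-D/def2-SVP//B3LYP-D3(BJ)/def2-SVP the barrier, counted from the reactant at its lowest located minimum, rises by 5.9 kcal/mol; both barriers are in electronic energy in the gas phase.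

The second entry of this series is ωB97X-D/def2-TZVP. On the fixed geometries the step has a barrier of 33.1 kcal/mol above the reactant at its lowest located minimum, in electronic energy at ωB97X-D/def2-TZVP//B3LYP-D3(BJ)/def2-SVP in the gas phase. Its two ends are separated by a reaction energy between the reactant and the product, each at its lowest located minimum, in electronic energy at ωB97X-D/def2-TZVP//B3LYP-D3(BJ)/def2-SVP in the gas phase that comes to 19.9 kcal/mol. From B3LYP-D3(BJ)/def2-SVP to ωB97X-D/def2-TZVP//B3LYP-D3(BJ)/def2-SVP the barrier, counted from the reactant at its lowest located minimum, rises by 6.7 kcal/mol; both barriers are in electronic energy in the gas phase.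

A basis set from another family closes the series: ωB97X-D/6-311+G(d,p). The ring opening here has a barrier of 31.5 kcal/mol above the reactant at its lowest located minimum, in electronic energy at ωB97X-D/6-311+G(d,p)//B3LYP-D3(BJ)/def2-SVP in the gas phase. For the two minima the calculation has a reaction energy between the reactant and the product, each at its lowest located minimum, in electronic energy at ωB97X-D/6-311+G(d,p)//B3LYP-D3(BJ)/def2-SVP in the gas phase that comes to 18.5 kcal/mol. From B3LYP-D3(BJ)/def2-SVP to ωB97X-D/6-311+G(d,p)//B3LYP-D3(BJ)/def2-SVP the barrier, counted from the reactant at its lowest located minimum, rises by 5.1 kcal/mol; both barriers are in electronic energy in the gas phase.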